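`C[N+:5](C)([C@H:7](c1cc(F)cc(F)c1)[CH:3]=[CH2:2])[O-:4]`

Two methyl groups and the formally negative oxygen O4 sit on the formally positive nitrogen N5 of the reactant, as the whole step shows: `C[N+:5](C)([C@H:7](c1cc(F)cc(F)c1)[CH:3]=[CH2:2])[O-:4]>>C[N:5](C)[O:4][CH2:2]/[CH:3]=[CH:7]/c1cc(F)cc(F)c1`. As drawn, from left to right, this step is a [2,3]-Meisenheimer rearrangement of an allylic amine oxide.

What else is bonded to N5 on the left? The remaining substituent is C7, a stereocentre as drawn. C7 carries one hydrogen, a phenyl ring and a vinyl group made of C3 and C2. The ring bears two fluorine atoms, each meta to C7. C2 is the terminal methylene carbon of the vinyl group, doubly bonded to C3.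

What molecule stands on the right? It is an open chain attached to the fluorinated ring, with no formal charge on any atom. N5 is now a neutral amine nitrogen, bonded to O4 and the two methyl groups. O4 is bonded to N5 and to the methylene carbon C2. C3 is doubly bonded to C7, which bears the fluorinated ring and one hydrogen. This double bond is drawn trans, and C7 carries no stereodescriptor on this side.

Which bonds are new and which are gone? C2-O4 forms, joining the oxygen to the methylene end of the vinyl group. C7-N5 breaks. C3-C7 rises to a double bond, and C2-C3 drops to a single bond.

How do these changes lie along the reactant's skeleton? The atoms O4, N5, C7, C3 and C2 make up a connected chain there. The new bond joins its two ends, and the break lies between N5 and C7.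

The geometries come from B3LYP-D3(BJ)/def2-SVP and stay the same at both levels; electronic energies in the gas phase are used throughout; a reaction energy is the difference between the reactant and the product, each at its lowest located minimum.

For this step the calculation gives a reaction energy of -18.6 kcal/mol at B3LYP-D3(BJ)/def2-SVP and of -16.1 kcal/mol at B3LYP-D3(BJ)/def2-TZVP: the reaction energy shifts by +2.5 kcal/mol.

Over 33 counted steps of this class, shifts run from +2.6 kcal/mol to +4.3 kcal/mol in eight cases of ten, with a median of +3.7 kcal/mol; this step is among those counted and lies under that span.

As to a further step of the class, the reaction energy at B3LYP-D3(BJ)/def2-TZVP is estimated as the one at B3LYP-D3(BJ)/def2-SVP plus 3.7 kcal/mol, allowing 1.1 kcal/mol, that span's farthest reach from its median; the margin tells how well the one level can stand in for the other in this class, not how accurate either is.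

For this step the rule yields -18.6 kcal/mol plus 3.7 kcal/mol, that is -14.9 kcal/mol; the calculation at B3LYP-D3(BJ)/def2-TZVP has -16.1 kcal/mol, a gap of 1.2 kcal/mol, outside the margin.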